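Start with the groups on the reacting atoms, reaction as drawn: `C[CH:2]=[N+:6]=[N-:9].CO[C:8]#[C:3]C>>CO[C:8]1=[C:3](C)[N:9]=[N:6][C@H:2]1C`. C2 carries a methyl group and one hydrogen, and it is double-bonded to N6 in this drawing. N9 is the terminal nitrogen and bears the formal negative charge, while N6 bears the positive one. On the alkyne, C8 bears the methoxy group through its oxygen and C3 bears a methyl group. Two bonds form, C2-C8 and N9-C3. The product is drawn with a five-membered ring, and C2 ends up as a tetrahedral stereocentre. The step drawn here, read from left to right, is a 1,3-dipolar cycloaddition of a diazo compound to an alkyne.

What height and what reaction energy would one guess from the structures alone? The forecaster reasoned that the methoxy group on C8 would raise the acceptor orbital of the alkyne and make the pairing with a nucleophilic diazo carbon less favourable. It expected the barrier to sit above that of a well-matched pair. The forecaster thought the methyl groups on C2 and C3 would cost a little more at the forming bonds. The forecaster reasoned that the linear alkyne would have to bend at the transition state. For the other end of the step, the forecaster reasoned that two pi bonds would become two sigma bonds and that the diazo unit would lose its high-energy character. It assumed the product would get no special bonus from its ring.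

Now the height of the saddle point. Convention for these notes: the level is ωB97M-V/def2-TZVP//B3LYP-D3(BJ)/def2-SVP in the gas phase, the energies are given in electronic energy and a barrier is counted from the separated molecules, unless something else is named. The calculation gives a 13.6 kcal/mol barrier above the separated molecules, in electronic energy at ωB97M-V/def2-TZVP//B3LYP-D3(BJ)/def2-SVP in the gas phase. On that height, the blind forecast of 18.0 kcal/mol for the barrier in electronic energy above the separated molecules at ωB97M-V/def2-TZVP//B3LYP-D3(BJ)/def2-SVP in the gas phase lies 4.4 kcal/mol over the calculated value.

Next, the ladder of energy kinds. First comes a 14.9 kcal/mol barrier above the separated molecules, in electronic energy with zero-point energy at ωB97M-V/def2-TZVP//B3LYP-D3(BJ)/def2-SVP in the gas phase. Then stands a 14.1 kcal/mol barrier above the separated molecules, in enthalpy at ωB97M-V/def2-TZVP//B3LYP-D3(BJ)/def2-SVP in the gas phase. The free-energy rung brings a 28.3 kcal/mol barrier above the separated molecules, in free energy (harmonic, 1 atm) at ωB97M-V/def2-TZVP//B3LYP-D3(BJ)/def2-SVP in the gas phase. The low-mode treatment gives a 28.0 kcal/mol barrier above the separated molecules, in free energy (low modes after Grimme, 1 atm) at ωB97M-V/def2-TZVP//B3LYP-D3(BJ)/def2-SVP in the gas phase. The standard state for the free energy of a dissolved species is the fixed reference concentration at which that species is counted, in place of the fixed pressure used for a gas. Taken at that reference, the harmonic form comes to a 26.4 kcal/mol barrier above the separated molecules, in free energy (harmonic, 1 M) at ωB97M-V/def2-TZVP//B3LYP-D3(BJ)/def2-SVP in the gas phase. The low-mode form comes to a 26.1 kcal/mol barrier above the separated molecules, in free energy (low modes after Grimme, 1 M) at ωB97M-V/def2-TZVP//B3LYP-D3(BJ)/def2-SVP in the gas phase.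

Now the zero of the count. Everything above starts from the separated molecules. The other start is the complex of the two partners, the minimum at the reactant end of the path. From that complex the calculation has a 16.8 kcal/mol barrier above the complex of the two partners, in electronic energy at ωB97M-V/def2-TZVP//B3LYP-D3(BJ)/def2-SVP in the gas phase. The free-energy count from there stands at a 21.7 kcal/mol barrier above the complex of the two partners, in free energy (harmonic, 1 atm) at ωB97M-V/def2-TZVP//B3LYP-D3(BJ)/def2-SVP in the gas phase. Counted from the complex of the two partners the barrier in electronic energy at B3LYP-D3(BJ)/def2-SVP in the gas phase is 4.8 kcal/mol higher than counted from the separated molecules. One caution: in a basis of this size each partner borrows the other's basis functions once the two are close, which lowers the complex and the transition state by a few kcal/mol against the separated molecules (basis-set superposition).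

Last comes where the step leads. The step shows a -63.1 kcal/mol reaction energy between the minima at the two ends of the path, in electronic energy at ωB97M-V/def2-TZVP//B3LYP-D3(BJ)/def2-SVP in the gas phase. It also shows a -58.1 kcal/mol reaction energy between the minima at the two ends of the path, in electronic energy at B3LYP-D3(BJ)/def2-SVP in the gas phase. The calculation has a -66.3 kcal/mol reaction energy between the separate, relaxed molecules of the two sides, in electronic energy at ωB97M-V/def2-TZVP//B3LYP-D3(BJ)/def2-SVP in the gas phase. As for the reaction energy, the blind forecast of -50.0 kcal/mol for the reaction energy in electronic energy between the separate, relaxed molecules of the two sides at ωB97M-V/def2-TZVP//B3LYP-D3(BJ)/def2-SVP in the gas phase lies 16.3 kcal/mol over the calculated value.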